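Notes on `CCO[C:12]1=[CH:11][CH2:7][CH2:4][CH:2]=[C:6]1C.[CH:5]#[CH:3]>>CCO[c:12]1[cH:11][cH:7][cH:4][cH:2][c:6]1C.[CH2:5]=[CH2:3]`: the ethoxy group sits on C12 and the methyl group on C6, ring carbons next to C11 and C2. The step drawn here, read from left to right, is a transfer of two hydrogens from a cyclohexadiene to an alkyne, drawn as one step.

The cyclohexadiene is a six-membered ring running C12, C11, C7, C4, C2, C6, with C12-C11 and C2-C6 drawn double and C12 bonded directly to C6. C7 and C4 are its two methylene carbons, bonded to each other, and they are the reacting atoms of the ring. Neither bears a substituent: the ethoxy group stands two bonds from C7, the methyl group two bonds from C4. C11 and C2 each carry one hydrogen. The alkyne is acetylene, with C5 and C3 triply bonded and one hydrogen on each.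

H7-C7 and C4-H4 break; H7-C5 and H4-C3 form. C5-C3 goes from a triple to a double bond. In the ring, C7-C4, C7-C11, C4-C2 and C12-C6 gain double-bond character, while C12-C11 and C2-C6 lose it. New in the products are a benzene ring, where C7 and C4 each bear one hydrogen, and ethylene, with the former H7 on C5 and the former H4 on C3.

Measured from the separated molecules, the two barriers share one level, B3LYP-D3(BJ)/def2-SVP, which also gave geometries and harmonic frequencies; each gas counts as ideal, 1 atm, 298.15 K; in this class two molecules meet at the saddle point. To reach a free energy of activation the electronic barrier is corrected for zero-point energy, for thermal enthalpy and, through minus the temperature times its change, for entropy. This step has an electronic barrier of 24.7 kcal/mol; in free energy it stands at 31.7 kcal/mol: a correction of +7.0 kcal/mol. Two molecules become one unit at the saddle point, so free motion turns into vibration: the entropy term alone comes to +10.6 kcal/mol. 46 steps of the class are counted: their median correction is +7.6 kcal/mol, and four of five run from +7.1 kcal/mol to +9.1 kcal/mol; this step's correction lies under that range. For a further step of the class: its electronic barrier plus 7.6 kcal/mol, margin 1.5 kcal/mol: enough in at least four of five counted steps. Tried on this step: 24.7 kcal/mol and 7.6 kcal/mol add up to 32.3 kcal/mol; the calculation gives 31.7 kcal/mol: 0.6 kcal/mol off, inside the margin; the margin is the greater distance from the median to an end of the range, so a step past the end nearer the median may still fall inside it. B3LYP-D3(BJ)/def2-SVP puts this step's electronic barrier too low: on the same geometries ωB97M-V/def2-TZVP gives 35.9 kcal/mol.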